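I start with what is drawn. One molecule is `C=C/[CH:2]=[N+:7](/C)[CH2-:8]`. C2 carries a vinyl group. C8 is a bare methylene with the formal negative charge. N7 stands between them, bears a methyl group and has the formal positive charge. The other molecule is `OC[C:4]#[CH:1]`. C1 is the terminal alkyne carbon and holds one hydrogen. C4 is the inner alkyne carbon and carries the hydroxymethyl group.

The two ends of the three-atom unit are C2 and C8. Each end can meet either alkyne carbon. That makes a fork, and I write out both branches. The substituted carbon at unsubstituted carbon path is `C=C/[CH:2]=[N+:7](/C)[CH2-:8].OC[C:4]#[CH:1]>>C=C[C@H:2]1[N:7](C)[CH2:8][C:4](CO)=[CH:1]1`. Here C2-C1 forms and C8-C4 forms. The substituted carbon at substituted carbon path is `C=C/[CH:2]=[N+:7](/C)[CH2-:8].OC[C:4]#[CH:1]>>C=C[C@H:2]1[N:7](C)[CH2:8][CH:1]=[C:4]1CO`. Here C2-C4 forms and C8-C1 forms.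

Two bonds form on each path. On either path the product ring has five atoms: C2, N7, C8, C1 and C4. C2-N7 drops to a single bond on both paths. The triple bond between C1 and C4 ends as a ring double bond. The products differ in where the groups sit. In `C=C[C@@H:2]1[CH:1]=[C:4](CO)[CH2:8][N:7]1C` the vinyl-bearing C2 is bonded to C1, and the hydroxymethyl-bearing C4 is bonded to C8. In `C=C[C@@H:2]1[C:4](CO)=[CH:1][CH2:8][N:7]1C` C2 is bonded to C4. The two groups sit on neighbouring ring carbons there.

The forecaster reasoned that the vinyl group at C2 would delocalize the negative charge. It reasoned that C8 would then be the larger-coefficient end of the filled orbital and also the less encumbered end. The forecaster expected the alkyne's empty orbital to have its larger coefficient on C4. The forecaster reasoned that matching the large coefficients would put C8 onto C4 and C2 onto C1. The other branch would bring the vinyl and hydroxymethyl groups onto the same new bond, and that join of two substituted centers should raise the saddle. The forecaster expected that the substituted carbon at unsubstituted carbon path would have the lower barrier.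

The setting, unless another is named: electronic energy, ωB97M-V/def2-TZVP//B3LYP-D3(BJ)/def2-SVP, the gas phase, with a barrier measured from the separated molecules. The blind forecast that the substituted carbon at unsubstituted carbon path would have the lower barrier does not hold: the barrier in electronic energy above the separated molecules at ωB97M-V/def2-TZVP//B3LYP-D3(BJ)/def2-SVP in the gas phase on the substituted carbon at substituted carbon path, -0.9 kcal/mol, and that on the substituted carbon at unsubstituted carbon path, -0.3 kcal/mol, are about the same.

Now the gap itself. The barrier in electronic energy above the separated molecules at ωB97M-V/def2-TZVP//B3LYP-D3(BJ)/def2-SVP in the gas phase of the substituted carbon at unsubstituted carbon path and that of the substituted carbon at substituted carbon path lie 0.6 kcal/mol apart, which counts as about the same. The substituted carbon at substituted carbon path and the substituted carbon at unsubstituted carbon path lie too close to name a winner. I take that and move on.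

Next the products. The reaction energy in electronic energy between the separate, relaxed molecules of the two sides at ωB97M-V/def2-TZVP//B3LYP-D3(BJ)/def2-SVP in the gas phase on the substituted carbon at substituted carbon path, -83.9 kcal/mol, and that on the substituted carbon at unsubstituted carbon path, -83.8 kcal/mol, are about the same.

Now the transition states. In each path the reacting atoms form a ring of five atoms at the transition state. Before I read any bond, I fix the convention. Bond orders are Wiberg bond orders in the IAO basis and charges are IAO charges, at B3LYP-D3(BJ)/def2-SVP. Where do the saddle points sit on the way? The transition state is early in both paths.

What do the two paths share here? The two paths are about the same in the mean share of their change in bond order that the two forming bonds have made, the charge on C2 and the charge on C8, all at the transition state. I turn my attention to what differs.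

Do the two new bonds keep pace on each path? The synchronicity at the transition state of the substituted carbon at substituted carbon path, 0.75, is smaller than that at the transition state of the substituted carbon at unsubstituted carbon path, 0.91. C8-C4 and C2-C1 are about equally far along at the transition state of the substituted carbon at unsubstituted carbon path.

Then the alkyne carbons, where the two paths bring different partners. One transition state carries a charge of -0.27 e on C1 at the transition state of the substituted carbon at unsubstituted carbon path and a charge of -0.09 e on C4. The other carries a charge of -0.26 e on C1 at the transition state of the substituted carbon at substituted carbon path and a charge of -0.09 e on C4.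

One comparison remains. The barrier in electronic energy above the separated molecules at B3LYP-D3(BJ)/def2-SVP in the gas phase on the substituted carbon at substituted carbon path, -3.1 kcal/mol, is lower than that on the substituted carbon at unsubstituted carbon path, -2.0 kcal/mol.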